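What sits on the reacting atoms? In `C=C[N:6]=[N+:5]=[N-:3].C[C:7](C1CC1)=[CH2:9]>>C=C[N:6]1[N:5]=[N:3][C@@:7](C)(C2CC2)[CH2:9]1` a vinyl group stands on N6, N5 lies between N6 and N3, and N3 carries no substituent. On the alkene, C7 bears a methyl group and a cyclopropyl group, whereas C9 is a bare methylene end.

The step drawn here, read from left to right, is a 1,3-dipolar cycloaddition of an azide to an alkene.

Which bonds have to change? N6-C9 and N3-C7 form, C9-C7 drops to a single bond, and N6-N5 drops to a single bond. A ring of five atoms closes from N6, N5, N3, C7 and C9.

What could be anticipated from these groups before any energy is in hand? The forecaster reasoned that the vinyl group would extend conjugation and lower the energy of the azide. It expected that lowering to raise the barrier. The forecaster expected the methyl and cyclopropyl groups to stabilise positive character at C7. For the far end of the path, the forecaster reasoned that two pi bonds would give way to two sigma bonds. It expected the step to release energy. It then guessed one value for the barrier and one for the reaction energy.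

A barrier of what, though? Before any height means anything, the kind of energy and the zero have to be fixed. What follows is electronic energy at ωB97M-V/def2-TZVP on geometries from B3LYP-D3(BJ)/def2-SVP in the gas phase, with each barrier counted from the separated molecules, wherever nothing else is named.

How high is the saddle point on that count? The calculation arrives at a barrier that comes to 21.7 kcal/mol in electronic energy above the separated molecules at ωB97M-V/def2-TZVP//B3LYP-D3(BJ)/def2-SVP in the gas phase. The blind forecast of 22.0 kcal/mol for the barrier in electronic energy above the separated molecules at ωB97M-V/def2-TZVP//B3LYP-D3(BJ)/def2-SVP in the gas phase was 0.3 kcal/mol too high, which counts as a hit.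

But must the count start from separated molecules? The two partners also form a complex, and from that minimum the step faces a barrier that comes to 25.3 kcal/mol in electronic energy above the complex of the two partners at ωB97M-V/def2-TZVP//B3LYP-D3(BJ)/def2-SVP in the gas phase. How far apart do the two zeros lie? Counted from the complex of the two partners the barrier in electronic energy at B3LYP-D3(BJ)/def2-SVP in the gas phase is 5.1 kcal/mol higher than counted from the separated molecules. One caution: in a basis of this size each partner borrows the other's basis functions once the two are close, which lowers the complex and the transition state by a few kcal/mol against the separated molecules (basis-set superposition).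

Can one height be trusted across methods? The next thing to ask is what each method gives on the same geometries. On the geometries optimised at B3LYP-D3(BJ)/def2-SVP, the saddle point's and those of the minima on both sides, the barrier in electronic energy above the separated molecules in the gas phase comes to 15.0 kcal/mol at B3LYP-D3(BJ)/def2-SVP, 20.6 kcal/mol at B3LYP/6-31G(d), 18.9 kcal/mol at B3LYP-D3(BJ)/def2-TZVP, 18.3 kcal/mol at PBE0-D3(BJ)/def2-TZVP and 21.7 kcal/mol at ωB97M-V/def2-TZVP. Each shift deserves a look of its own. First, in electronic energy in the gas phase, the change from B3LYP-D3(BJ)/def2-SVP to B3LYP/6-31G(d)//B3LYP-D3(BJ)/def2-SVP raises the barrier, counted from the separated molecules, by 5.6 kcal/mol. Next, in electronic energy in the gas phase, the change from B3LYP-D3(BJ)/def2-SVP to B3LYP-D3(BJ)/def2-TZVP//B3LYP-D3(BJ)/def2-SVP raises the barrier, counted from the separated molecules, by 3.9 kcal/mol. Then, in electronic energy in the gas phase, the change from B3LYP-D3(BJ)/def2-SVP to PBE0-D3(BJ)/def2-TZVP//B3LYP-D3(BJ)/def2-SVP raises the barrier, counted from the separated molecules, by 3.3 kcal/mol.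

Does a surrounding medium matter? The barrier, counted from the separated molecules, moves by 0.8 kcal/mol on the way from the gas phase into a conductor-like polarizable continuum model of acetonitrile, at B3LYP-D3(BJ)/def2-SVP, in electronic energy: the two values count as about the same; the barrier, counted from the separated molecules, moves by 0.6 kcal/mol on the way from the gas phase into the SMD (solvation model based on density) continuum model of acetonitrile, at B3LYP-D3(BJ)/def2-SVP, in electronic energy: the two values count as about the same. The barrier, counted from the separated molecules, moves by 0.5 kcal/mol on the way from the gas phase into a conductor-like polarizable continuum model of toluene, at B3LYP-D3(BJ)/def2-SVP, in electronic energy: the two values count as about the same; the barrier, counted from the separated molecules, moves by 0.9 kcal/mol on the way from the gas phase into the SMD (solvation model based on density) continuum model of toluene, at B3LYP-D3(BJ)/def2-SVP, in electronic energy: the two values count as about the same.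

Where does the step lead, and what is that worth? The path shows a reaction energy that comes to -22.3 kcal/mol in electronic energy between the minima at the two ends of the path at B3LYP-D3(BJ)/def2-SVP in the gas phase. The calculation also yields a reaction energy that comes to -26.8 kcal/mol in electronic energy between the minima at the two ends of the path at ωB97M-V/def2-TZVP//B3LYP-D3(BJ)/def2-SVP in the gas phase. The two sides show a reaction energy that comes to -34.9 kcal/mol in electronic energy between the separate, relaxed molecules of the two sides at ωB97M-V/def2-TZVP//B3LYP-D3(BJ)/def2-SVP in the gas phase. The blind forecast of -26.0 kcal/mol for the reaction energy in electronic energy between the separate, relaxed molecules of the two sides at ωB97M-V/def2-TZVP//B3LYP-D3(BJ)/def2-SVP in the gas phase was 8.9 kcal/mol too high.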